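The region where the bonds change comes first. At the saddle point two of the reacting atoms form a ring of three atoms with the bridging nitrogen. I start from the reactant, `C=N[C:1]12N[C:7]1(C)[N:5]=[CH:8]2`. C1 and C7 are bonded to each other. A ring nitrogen that bears a hydrogen bridges them, and that closes a three-membered ring as drawn. On the other side C1 is bonded to C8, C8 is doubly bonded to N5, and N5 is bonded to C7. That closes a four-membered ring as drawn. The two rings share the bond C1-C7. C7 carries a methyl group. C1 carries the exocyclic nitrogen with its methylene end.

Now the product, `C=N[c:1]1[nH][c:7](C)[n:5][cH:8]1`. Here C1 and C7 are no longer joined. C1-C7 breaks. With the shared bond gone, the two small rings merge into one five-membered ring: C1, the bridging nitrogen, C7, N5, C8. The product is drawn with delocalised bonds around that ring. I commit to this much: one bond breaks, no bond forms, and the substituents stay where they were.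

The geometries come next. The saddle point and the minima on both sides were optimised at B3LYP-D3(BJ)/def2-SVP. All other levels are single points on those structures.

How high is the climb to the point where the shared bond opens? How does the number move when the level changes? Now the convention: energies are given in electronic energy at B3LYP-D3(BJ)/def2-SVP in the gas phase, unless something else is named, and a barrier is counted from the minimum at the reactant end of the path.

I begin at the geometry's own level, where the calculation finds a 10.5 kcal/mol barrier in electronic energy above the minimum at the reactant end of the path at B3LYP-D3(BJ)/def2-SVP in the gas phase. The energy of the step there comes out as a reaction energy of -84.4 kcal/mol in electronic energy between the minima at the two ends of the path at B3LYP-D3(BJ)/def2-SVP in the gas phase.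

Next I take away the dispersion term and keep the basis set. That single point yields a 10.4 kcal/mol barrier in electronic energy above the minimum at the reactant end of the path at B3LYP/def2-SVP//B3LYP-D3(BJ)/def2-SVP in the gas phase. As for the shift, set against B3LYP-D3(BJ)/def2-SVP, B3LYP/def2-SVP//B3LYP-D3(BJ)/def2-SVP moves the barrier, counted from the minimum at the reactant end of the path, by 0.1 kcal/mol, which counts as about the same, both in electronic energy in the gas phase.

Then I move on to the two levels with the other basis set. I get a 14.8 kcal/mol barrier in electronic energy above the minimum at the reactant end of the path at M06-2X/def2-TZVP//B3LYP-D3(BJ)/def2-SVP in the gas phase. Beside it stands a reaction energy of -77.8 kcal/mol in electronic energy between the minima at the two ends of the path at M06-2X/def2-TZVP//B3LYP-D3(BJ)/def2-SVP in the gas phase. In terms of the shift, set against B3LYP-D3(BJ)/def2-SVP, M06-2X/def2-TZVP//B3LYP-D3(BJ)/def2-SVP raises the barrier, counted from the minimum at the reactant end of the path, by 4.2 kcal/mol, both in electronic energy in the gas phase.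

One level remains. It returns a 15.9 kcal/mol barrier in electronic energy above the minimum at the reactant end of the path at ωB97M-V/def2-TZVP//B3LYP-D3(BJ)/def2-SVP in the gas phase. Its companion is a reaction energy of -76.0 kcal/mol in electronic energy between the minima at the two ends of the path at ωB97M-V/def2-TZVP//B3LYP-D3(BJ)/def2-SVP in the gas phase. For the shift here, set against B3LYP-D3(BJ)/def2-SVP, ωB97M-V/def2-TZVP//B3LYP-D3(BJ)/def2-SVP raises the barrier, counted from the minimum at the reactant end of the path, by 5.4 kcal/mol, both in electronic energy in the gas phase.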